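`COC(=O)[N-:6][N+:2](C)=[CH2:8].C[Se][CH:3]=[CH2:5]`

C8-C3, N6-C5, C8-N2, C3-C5: those are the bonds to keep an eye on in `COC(=O)[N-:6][N+:2](C)=[CH2:8].C[Se][CH:3]=[CH2:5]>>COC(=O)[N:6]1[N:2](C)[CH2:8][C@@H:3]([Se]C)[CH2:5]1`. As drawn, from left to right, this step is a 1,3-dipolar cycloaddition of an azomethine imine to an alkene.

The azomethine imine is `COC(=O)[N-:6][N+:2](C)=[CH2:8]`, neutral overall, with its two formal charges on neighbouring nitrogens. N2 carries the formal plus charge, a methyl group and the double bond to C8, a methylene end with two hydrogens. N6 carries the formal minus charge and a methoxycarbonyl group, attached through the carbonyl carbon, and has no hydrogen. The three-atom unit runs C8, N2, N6, and its reacting ends are C8 and N6. The alkene is `C[Se][CH:3]=[CH2:5]`, methyl vinyl selenide. C3 bears one hydrogen and the selenium of the methylselanyl group. C5 is the terminal methylene end with two hydrogens.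

Now the changes. C8-C3 forms, joining the methylene end of the azomethine imine to the alkene carbon that bears selenium. N6-C5 forms, joining the nitrogen with the methoxycarbonyl group to the terminal alkene carbon. C8-N2 drops to a single bond. C3-C5 drops to a single bond. The nitrogen-nitrogen bond stays in place, single on both sides as drawn, and nothing leaves: every atom of the two molecules ends up in `COC(=O)[N:6]1[CH2:5][C@H:3]([Se]C)[CH2:8][N:2]1C`. What is new there is a saturated ring of five atoms, two neighbouring nitrogens and three carbons, with both formal charges gone. C3 is now a stereocentre, bearing the methylselanyl group and one hydrogen inside that ring.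

Geometries from B3LYP-D3(BJ)/def2-SVP; on them electronic energies in the gas phase, barriers from the complex of the two partners. From the separated molecules this step's barrier at B3LYP-D3(BJ)/def2-SVP reads 0.5 kcal/mol; they first bind to a complex 10.3 kcal/mol below them, and from that complex the barriers here are counted. One caution: in a basis of this size each partner borrows the other's basis functions once the two are close, which lowers the complex and the transition state by a few kcal/mol against the separated molecules (basis-set superposition). 10.8 kcal/mol at B3LYP-D3(BJ)/def2-SVP, 13.3 kcal/mol at ωB97M-V/def2-TZVP: this step's barrier moves by +2.5 kcal/mol between the two. Eight of ten of the 133 steps of its class computed alike show a move between +2.5 kcal/mol and +4.4 kcal/mol, with a median of +3.7 kcal/mol: this step lies at the lower edge of that span. For a next step of this class computed alike: add the class's median to the barrier at B3LYP-D3(BJ)/def2-SVP and allow for 1.2 kcal/mol: in eight of ten or more of these steps the sum lay that near the barrier at ωB97M-V/def2-TZVP. This step's own sum, 14.5 kcal/mol, misses its barrier at ωB97M-V/def2-TZVP by 1.2 kcal/mol: within the allowance; without the median added the miss is 2.5 kcal/mol; this step is one of the 133 steps counted.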